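In the starting ether `FC(F)(F)O/[CH:3]=[CH:2]/[O:5][CH2:9][C:1]#[CH:6]` a trifluoromethoxy group sits on C3, at one end of the carbon-carbon double bond. C2, at the other end, carries O5, and O5 is joined to the methylene carbon C9. C9 stands next to C1, and C1 is joined to the end carbon C6 by a triple bond. The step as drawn is `FC(F)(F)O/[CH:3]=[CH:2]/[O:5][CH2:9][C:1]#[CH:6]>>FC(F)(F)O[C@H:3]([CH:6]=[C:1]=[CH2:9])[CH:2]=[O:5]`. As drawn, from left to right, this step is a propargyl Claisen-type [3,3]-sigmatropic rearrangement to an allene. C3-C6 forms and O5-C9 breaks. C2-O5 rises to a double bond, C3-C2 drops to a single bond, C1-C6 drops from a triple to a double bond, and C9-C1 rises to a double bond. The reacting atoms C3, C2, O5, C9, C1 and C6 form a ring of six atoms at the transition state.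

The forecaster reasoned that the bond changes were coupled through one cyclic transition state, so the path should run in one stage. The forecaster assumed the trifluoromethoxy group on C3 would roughly cancel its own effects, so the barrier should sit close to that of the unsubstituted case. The forecaster judged O5-C9 to be the weaker of the two bonds, so that bond should change earlier than C3-C6. The forecaster thought the reaction would be no more than mildly exothermic, so the transition state should sit at a central position on the path.

Now for the path itself. Energies are given in electronic energy at B3LYP-D3(BJ)/def2-SVP in the gas phase, unless something else is named, and a barrier is counted from the minimum at the reactant end of the path. For the changing bonds, the bond orders are of Wiberg's kind, in the IAO basis. The two bonds to watch are C3-C6 and O5-C9: at 2% of the stretch of the path in which the bonds change the electronic energy at B3LYP-D3(BJ)/def2-SVP in the gas phase is 12.9 kcal/mol above the minimum at the reactant end of the path, with C3-C6 at 2.61 Å (bond order 0.05), O5-C9 at 1.47 Å (0.88).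

Where does the transition state lie? The transition state lies at 39% of the stretch of the path in which the bonds change. How high does it stand? One figure from the calculation is a 29.2 kcal/mol barrier in electronic energy above the minimum at the reactant end of the path at ωB97M-V/def2-TZVP//B3LYP-D3(BJ)/def2-SVP in the gas phase. The path's own figure is a 24.0 kcal/mol barrier in electronic energy above the minimum at the reactant end of the path at B3LYP-D3(BJ)/def2-SVP in the gas phase. The blind forecast of 30.0 kcal/mol for the barrier in electronic energy above the minimum at the reactant end of the path at B3LYP-D3(BJ)/def2-SVP in the gas phase lies 6.0 kcal/mol over the calculated value. As to its place on the path, the blind forecast that the transition state would be central does not hold: the two forming and breaking bonds have made 39% of their change in bond order at the transition state, on average: by that measure (under 40% early, over 60% late) it is early; where it lies on the way, in per cent of the stretch, is another measure.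

Do C3-C6 and O5-C9 change together or one after the other? O5-C9 reaches half of its change at 41% of the stretch of the path in which the bonds change, and C3-C6 reaches half of its change at 52% of that stretch. On the sequence, the blind forecast that O5-C9 would change before C3-C6 along the path has the numbers leaning its way: they put O5-C9 ahead, though not by enough on every measure for a firm call. The forecast that the path would run in one stage holds: the path has a single stage.

Back on the path, the atoms to look at are again C3, C6, O5 and C9: at 49% of the stretch of the path in which the bonds change the electronic energy at B3LYP-D3(BJ)/def2-SVP in the gas phase is 22.3 kcal/mol above the minimum at the reactant end of the path, with C3-C6 at 2.12 Å (bond order 0.45), O5-C9 at 1.94 Å (0.35). The point at 49% of that stretch is not the path's end: its energy stands 48.0 kcal/mol above the minimum at the product end of the path. The step as a whole shows a reaction energy in electronic energy between the minima at the two ends of the path at B3LYP-D3(BJ)/def2-SVP in the gas phase that comes to -25.7 kcal/mol. At this level the reaction is more exothermic than the forecaster guessed.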